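Question: for the step `C(#N)c1ncn(c1[C:1]#[CH:2])[C@H]1[C@H](O)[C@H](O)[C@@H](CO)S1.[N-:7]=[N+:4]=[N:9]C1CCCCC1>>c1(c(C#N)ncn1[C@H]1[C@@H]([C@@H]([C@@H](CO)S1)O)O)-[c:1]1[cH:2][n:9](C2CCCCC2)[n:4][n:7]1`, what is the barrier, and how long are the two forming bonds at the saddle point?

In the drawn substrate, C1 and C2 are joined by a triple bond. C1 sits on a five-membered ring with two nitrogens, and C2 carries the terminal hydrogen. That ring also bears a cyano group and, on one of its nitrogens, a five-membered sulfur ring with two hydroxyl groups and a hydroxymethyl group. In the drawn azide, N9 carries the cyclohexyl ring, N4 is the central nitrogen and N7 is the terminal one. The bonds C2-N9 and C1-N7 form. The product contains a new five-membered ring with three nitrogens.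

The drawing shows a cycloaddition of an azide to a terminal alkyne that gives the 1,4-triazole.

The forecaster was shown the structures, the changing bonds, the method and the questions, but no number. The forecaster reasoned that both new bonds would form in one transition state. The forecaster judged that distortion would be the main cost of the barrier. It pictured the azide bending at N4 and the alkyne bending away from linearity. The forecaster expected the ring with its cyano group to draw electron density from the alkyne, and it reasoned that this should lower the barrier slightly. The forecaster thought that conjugation with the ring should ease the bent geometry at C1. Dispersion contact between the cyclohexyl ring and the substrate should lower the barrier a little further, and the forecaster assumed that the surroundings of C1 would offset part of that gain. The forecaster reasoned that N9 would be the more electron-rich end of the azide. It expected N9 to attack C2 as the electrophilic, open end of the alkyne, so C2-N9 should be the shorter forming bond and C1-N7 the longer.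

Now the calculation. Both energies and geometries were obtained with OrbMol v2, which is a neural network potential. The potential was trained to match ωB97M-V with def2-TZVPD. A small network taught on like steps at the potential's target DFT level corrected both geometries and energies. Numbers mean gas-phase electronic energy, counted from the separate molecules.

The two reactants face a 14.6 kcal/mol barrier in the calculation. The blind forecast of 18.0 kcal/mol for the barrier was 3.4 kcal/mol too high. For the overall step, the computed figure is an energy of reaction of -77.6 kcal/mol, between the separate, relaxed molecules of both sides. A single initial conformer underlies the barrier.

How far have the bonds changed at the transition state? Charges and Wiberg bond orders stem from GFN2-xTB. The forming bonds show C2-N9 with a bond order of 0.29 at the saddle point and C1-N7 with a bond order of 0.20. Inside the alkyne unit stands C2-C1 with a bond order of 2.51. Inside the azide unit stand N9-N4 with a bond order of 1.49 and N4-N7 with a bond order of 2.11.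

Then the lengths. The two new bonds come out as C2-N9 measuring 1.34 Å in the path's last minimum and C1-N7 measuring 1.36 Å at the path's end. For the bond to the terminal carbon, the computed structure shows C2-N9 at 2.05 Å in the transition structure. The guess of 2.08 Å for C2-N9 turned out 0.03 Å too long. For the bond to the ring-bearing carbon, the computed geometry has a C1-N7 separation of 2.27 Å at the transition state. The guess of 2.28 Å for C1-N7 came out 0.01 Å too long.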